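Question: for the step `CCOC(=O)[C:3]#[N+:9][O-:8].[CH2:6]=[S:1]>>CCOC(=O)[C:3]1=[N:9][O:8][CH2:6][S:1]1`, which bonds change, where does the transition state lie, and how high is the barrier?

C3-S1 and O8-C6 are the two bonds that form. C3-N9 drops from a triple bond to a double bond, and S1-C6 drops to a single bond. The step drawn here, read from left to right, is a 1,3-dipolar cycloaddition of a nitrile oxide to a thiocarbonyl group. Partner A is `CCOC(=O)[C:3]#[N+:9][O-:8]`, which bears C3, O8 and N9, and partner B is `[CH2:6]=[S:1]`, which bears S1 and C6. In partner A, N9 stands between C3 and O8, with the formal positive charge on N9 and the formal negative charge on O8, and the ethyl ester group sits on C3. Partner B carries no substituent: S1 is joined to a methylene end, C6. The product ring holds five atoms: C3, N9, O8, C6 and S1.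

Does an intermediate lie between the separated molecules and this ring? The path runs in one stage, through a saddle point with a single imaginary frequency of 250i cm-1. How long are the new bonds there? The optimised structure has C3-S1 at 2.47 Å and O8-C6 at 2.38 Å at the transition state. The ring then closes with a C3-S1 distance of 1.78 Å at the product end of the path and an O8-C6 distance of 1.44 Å.

How far have the bonds changed at the saddle point? Here the bond orders are of Wiberg's kind, in the IAO basis and the charges are IAO charges, at B3LYP-D3(BJ)/def2-SVP. The bond order of C3-S1 at the transition state, 0.25, and that of O8-C6, 0.21, are about the same. The bonds already present in the partners show C3-N9 with a bond order of 2.11 at the transition state, S1-C6 with a bond order of 1.74 and N9-O8 with a bond order of 1.48. On average the two forming bonds stand at 22% of their change in bond order, and the saddle point is early.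

Which partner gives electrons? Partner A has given up 0.04 e of charge at the transition state, and partner B has taken up 0.04 e of charge at the transition state.

What does it cost to bend each partner into shape? Unless something else is named, an energy here is an enthalpy at ωB97M-V/def2-TZVP on geometries from B3LYP-D3(BJ)/def2-SVP in the gas phase and a barrier is counted from the separated molecules. For the bending itself, the electronic distortion energy of partner A at B3LYP-D3(BJ)/def2-SVP in the gas phase, 10.2 kcal/mol, is larger than that of partner B, 1.0 kcal/mol. Set against this is an electronic interaction energy of -12.5 kcal/mol between the two distorted partners at the transition state at B3LYP-D3(BJ)/def2-SVP in the gas phase.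

How high is the barrier, and where does the step end? The calculation gives a barrier of 2.5 kcal/mol above the separated molecules, in enthalpy at ωB97M-V/def2-TZVP//B3LYP-D3(BJ)/def2-SVP in the gas phase. The step closes with a reaction energy that comes to -49.3 kcal/mol between the separate, relaxed molecules of the two sides, in enthalpy at ωB97M-V/def2-TZVP//B3LYP-D3(BJ)/def2-SVP in the gas phase.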